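Bonds to make and break, read straight off the labelled drawing: `C[C:8](C)=[O+:5][O-:9].FC(F)C[OH:6]>>C[C:8](C)([O:5][OH:9])[O:6]CC(F)F`. The step drawn here, read from left to right, is an addition of the O-H bond of a single water or alcohol molecule across a carbonyl oxide, computed in the gas phase. On the product side C8-O6 and O9-H6 are new bonds, and O6-H6 is gone. H6 starts on O6 of the alcohol and ends on O9 of the carbonyl oxide, and O6 ends on C8.

Left side, one partner: `C[C:8](C)=[O+:5][O-:9]`, the carbonyl oxide. It is an open chain of three heavy atoms, C8, O5 and O9, with a double bond between C8 and O5, a formal positive charge on O5 and a formal negative charge on O9. Two methyl groups sit on C8, the carbon that takes up the new oxygen.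

Left side, other partner: `[OH:6]CC(F)F`, the alcohol. O6 carries H6 and a methylene group, and the carbon next to that methylene bears two fluorines and one hydrogen.

Right side: a single molecule, `C[C:8](C)([O:5][OH:9])[O:6]CC(F)F`. C8-O5 drops to a single bond, and the formal charges on O5 and O9 are gone. C8 ends up bearing a hydroperoxy group, through O5, and a difluoroethoxy group, through O6. O9 is now the terminal oxygen of that hydroperoxy group, with the former H6 on it, and O6 is an ether oxygen.

Energies, geometries and harmonic frequencies alike come from B3LYP-D3(BJ)/def2-SVP, gas phase; throughout this class two molecules become one; both reaction energies are taken between the separate, relaxed molecules of the two sides, the reactant side's energy being taken off the product side's; 298.15 K, every species an ideal gas at 1 atm. The correction of this step is +15.1 kcal/mol: its reaction energy is -41.1 kcal/mol in electronic energy and -26.0 kcal/mol in free energy. Two molecules end as one, so free motion has turned into vibration: the entropy term alone comes to +12.7 kcal/mol; the rest of the correction, +2.4 kcal/mol, is zero-point energy and thermal enthalpy. For the 22,021 computed steps of whatever class in which two molecules become one, the largest with 28 non-hydrogen atoms, the correction has a median of +18.1 kcal/mol, and four in five lie between +16.1 kcal/mol and +19.7 kcal/mol; where no class is known, add 18.1 kcal/mol to the electronic reaction energy and keep a margin of 2.0 kcal/mol. The margin is too narrow for some kinds of joining, though, whose correction is only about 15 kcal/mol. The 95 steps counted for this class have their median correction at +15.4 kcal/mol, and four in five of the corrections lie between +13.6 kcal/mol and +16.6 kcal/mol; the step told here stands inside that range. With the class known, add 15.4 kcal/mol to a further step's electronic reaction energy to get the one in free energy, with a margin of 1.8 kcal/mol, that range's farthest reach from its median; such a margin covers the correction alone and says nothing of how accurate either reaction energy is. This step by the coarser rule: -23.0 kcal/mol, against -26.0 kcal/mol from the calculation, a gap of 3.0 kcal/mol, outside that rule's margin of 2.0 kcal/mol. The class's rule on this step: -41.1 kcal/mol plus 15.4 kcal/mol gives -25.7 kcal/mol, 0.3 kcal/mol from the computed -26.0 kcal/mol, inside the class's margin of 1.8 kcal/mol; on this step the class's rule is the closer of the two.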